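Student: How high is the barrier when `CCCC(N)O` falls apart into three molecules in one step, and what does the saddle point look like?

Tutor: Let me answer by way of a forecast that somebody made from the structures alone. The forecaster thought at once of a fragmentation across six centres, in spirit like a retro-ene reaction. The forecaster reasoned that three saturated bonds would have to be given up here. It reasoned that the carbon receiving the hydrogen would be a saturated methyl carbon, which should have to take up that hydrogen while its own bond to carbon dissolves. In the forecaster's view the structure offered no conjugation and no spreading of charge around the ring that could ease the step. The hydroxyl group was thought to support the new imine somewhat. The forecaster concluded that the barrier should be very high. It argued that three sigma bonds would be spent for one new sigma bond and two pi bonds, so the products should lie well above the reactant. The forecaster inferred that the transition state would therefore be late. It pictured the hydrogen as well advanced toward the methyl carbon, and it expected the bond from that carbon to its neighbour to be stretched well beyond a single bond.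

Now let us read the drawing ourselves. The labelled reaction is `O[CH:3]([NH2:2])[CH2:4][CH2:6][CH3:5]>>[H]/[N:2]=[CH:3]\O.[CH2:6]=[CH2:4].[CH4:5]`. H2 sits on N2 in the reactant and on C5 in methane. N2-H2 breaks and C5-H2 forms. C3-C4 breaks, which parts the carbon that bears the hydroxyl and amino groups from the chain. C6-C5 breaks, which parts the methyl group from the chain. C3-N2 rises to a double bond in `[H]/[N:2]=[CH:3]\O`. C4-C6 rises to a double bond in `[CH2:6]=[CH2:4]`. The third product is `[CH4:5]`. The six atoms H2, N2, C3, C4, C6 and C5 make up the ring of the transition state.

What are the distances in that ring? The calculation gives C5-H2 at 1.57 Å and N2-H2 at 1.15 Å and C3-C4 at 2.18 Å and C6-C5 at 2.41 Å at the transition state. Before I speak of bond orders, a word on what they are: the charges are IAO charges and the bond orders are of Wiberg's kind, in the IAO basis, at B3LYP-D3(BJ)/def2-SVP on the data set's geometries. For the two bonds to hydrogen the calculation gives an N2-H2 bond order of 0.62 at the transition state and a C5-H2 bond order of 0.28. On the two carbon-carbon bonds that are given up: the bond order of C3-C4 at the transition state, 0.37, and that of C6-C5, 0.37, are about the same. The two bonds that turn into double bonds show a C3-N2 bond order of 1.38 at the transition state and a C4-C6 bond order of 1.54. On how far the hydrogen transfer has come: N2-H2 stands at 33% of its change in bond order, and C5-H2 stands at 28% of its change in bond order. On the carbon skeleton: C3-C4 stands at 62% of its change in bond order, and C6-C5 stands at 64% of its change in bond order. Set side by side, C6-C5 is further along than C5-H2 at the transition state. Over the whole ring, the four forming and breaking bonds have made 47% of their change in bond order on average at the transition state.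

Now your question about the height. A convention comes in here: unless something else is named, an energy here is an electronic energy at B3LYP-D3/TZVP in the gas phase, and a barrier is counted from the reactant as the data set optimised it on its own. The energies are the RGD1 data set's own, at B3LYP-D3/TZVP; the set assigned the saddle point to this reaction with a trained classifier and reports no path followed from it at a DFT level; bond orders and charges are ours, at B3LYP-D3(BJ)/def2-SVP on the data set's geometries. The calculation gives a barrier in electronic energy at B3LYP-D3/TZVP in the gas phase (above the reactant as the data set optimised it on its own) that comes to 99.0 kcal/mol. For the balance between the two sides it gives a reaction energy of 32.4 kcal/mol in electronic energy at B3LYP-D3/TZVP in the gas phase (between the molecules of the two sides, each as the data set optimised it on its own). For the way back it gives a reverse barrier of 66.5 kcal/mol in electronic energy at B3LYP-D3/TZVP in the gas phase (above the separate products, each as the data set optimised it on its own).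

That leaves the verdicts, item by item. On the barrier: the blind forecast of 88.0 kcal/mol for the barrier in electronic energy at B3LYP-D3/TZVP in the gas phase (above the reactant as the data set optimised it on its own) was 11.0 kcal/mol too low. On the new bond to hydrogen: the blind forecast of 1.40 Å for C5-H2 at the transition state was 0.17 Å too short. On the bond that holds the methyl group: the forecast of 2.15 Å for C6-C5 was 0.26 Å too short. On the position of the saddle point: the blind forecast that the transition state would be late does not hold: the transition state is central.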